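Notes to self: start with what the drawing of `[CH2:5]=[N+:7](C)[N-:1]C(C)=O` and `[CH2:4]=[CH:8]OC(C)=O` gives. N1 bears an acetyl group and the formal negative charge. N7, right next to it, bears a methyl group and the formal positive charge, and it is doubly bonded to the methylene carbon C5. In the second molecule, C8 bears an acetoxy group through its oxygen, and C4 is a plain methylene end, joined to C8 by a double bond. C5-C4 forms and N1-C8 forms. C5-N7 drops to a single bond, and C4-C8 drops to a single bond. The product `CC(=O)O[C@H]1CCN(C)N1C(C)=O` holds a five-membered ring of two nitrogens and three carbons. The transition state is the exo one.

The forecaster reasoned that the acetyl group on N1 would delocalize the negative charge and make the dipole less reactive. The forecaster judged the alkene to be only mildly activated. Both factors should push the barrier up. The forecaster reasoned that exchanging two pi bonds for two sigma bonds in a five-membered ring would be strongly favourable; it thought the loss of the dipole's delocalization would temper that.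

Now the energies. Barriers are counted from the separated molecules; unless something else is named they are given in electronic energy, in the gas phase, at ωB97M-V/def2-TZVP//B3LYP-D3(BJ)/def2-SVP. The calculation places the saddle point at an 11.0 kcal/mol barrier in electronic energy above the separated molecules at ωB97M-V/def2-TZVP//B3LYP-D3(BJ)/def2-SVP in the gas phase. The blind forecast of 17.0 kcal/mol for the barrier in electronic energy above the separated molecules at ωB97M-V/def2-TZVP//B3LYP-D3(BJ)/def2-SVP in the gas phase came out 6.0 kcal/mol too high.

Zero-point energy is the first correction to add, and it brings us to a 12.6 kcal/mol barrier in electronic energy with zero-point energy above the separated molecules at ωB97M-V/def2-TZVP//B3LYP-D3(BJ)/def2-SVP in the gas phase. The enthalpy of activation is the enthalpy difference between the saddle point and the starting molecules: electronic energy plus zero-point and thermal energy plus the pressure-volume term. Next comes an 11.9 kcal/mol barrier in enthalpy above the separated molecules at ωB97M-V/def2-TZVP//B3LYP-D3(BJ)/def2-SVP in the gas phase. Going from electronic energy to enthalpy at B3LYP-D3(BJ)/def2-SVP in the gas phase moves the barrier, counted from the separated molecules, by 0.9 kcal/mol, which counts as about the same. Free energy is the next kind, and going from electronic energy to free energy (harmonic, 1 atm) at B3LYP-D3(BJ)/def2-SVP in the gas phase raises the barrier, counted from the separated molecules, by 15.2 kcal/mol. That step lands on a 26.2 kcal/mol barrier in free energy (harmonic, 1 atm) above the separated molecules at ωB97M-V/def2-TZVP//B3LYP-D3(BJ)/def2-SVP in the gas phase. Treating the low modes differently gives a 26.7 kcal/mol barrier in free energy (low modes after Grimme, 1 atm) above the separated molecules at ωB97M-V/def2-TZVP//B3LYP-D3(BJ)/def2-SVP in the gas phase. Switching the standard state gives a 24.3 kcal/mol barrier in free energy (harmonic, 1 M) above the separated molecules at ωB97M-V/def2-TZVP//B3LYP-D3(BJ)/def2-SVP in the gas phase and a 24.8 kcal/mol barrier in free energy (low modes after Grimme, 1 M) above the separated molecules at ωB97M-V/def2-TZVP//B3LYP-D3(BJ)/def2-SVP in the gas phase.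

Last item, the energy of the whole step: the computed value is a -53.1 kcal/mol reaction energy in electronic energy between the separate, relaxed molecules of the two sides at ωB97M-V/def2-TZVP//B3LYP-D3(BJ)/def2-SVP in the gas phase. The blind forecast of -37.0 kcal/mol for the reaction energy in electronic energy between the separate, relaxed molecules of the two sides at ωB97M-V/def2-TZVP//B3LYP-D3(BJ)/def2-SVP in the gas phase came out 16.1 kcal/mol too high.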